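What could the forecaster see, and what was hidden? It had the drawn structures, the list of bonds that change, the method and the medium; it had no energy, no length and no bond order. The reaction is `[C-:8]#[O+:2].CN[C:7](=O)[N:9](C)C>>CN[C:7](=O)[C:8](=[O:2])[N:9](C)C`, and partner A is `[C-:8]#[O+:2]`, which bears O2 and C8, and partner B is `CN[C:7](=O)[N:9](C)C`, which bears C7 and N9. Read off the drawing, C8 enters between C7 and N9: C7-C8 forms, N9-C8 forms, and N9-C7 breaks. One carbon atom has to take two new neighbours while these two let go of each other.

How would one reason from that alone? The forecaster pictured a three-centre insertion of the kind a carbene would undergo. It reasoned that partner A would be a reluctant carbene. The forecaster thought that the lone pair on C8 could attack C7 only weakly, since two nitrogen neighbours should deactivate that carbonyl carbon. It reasoned that the lone pair on N9 would be tied up in conjugation with the carbonyl group and would have to turn away from it to reach C8. The forecaster argued that nothing would help, as there is neither metal nor acid nor a stabilising medium. From this it expected a barrier above what a thermal reaction would tolerate. For the geometry, the forecaster expected the carbon-carbon link to be developed at the saddle point, and it expected N9-C7 to be stretched toward breaking. The forecaster judged that these two bonds would be about equally advanced while the second new bond would trail, and it concluded that the transition state should be central.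

What has to be known before anything else? Whether the stationary point is a saddle point of this motion. The optimised structure has a single imaginary frequency of 600i cm-1, and within that mode N9-C8 makes up 45% of the stretching of the three forming and breaking bonds in the imaginary mode.

Where do the three atoms stand there? For the new carbon-carbon link the calculation finds a C7-C8 distance of 1.70 Å at the transition state, set against a C7-C8 distance of 1.56 Å at the product end of the path. On that distance, the blind forecast of 1.85 Å for C7-C8 at the transition state is 0.15 Å longer than the calculated value and counts as a hit. The bond that must give way shows an N9-C7 distance of 1.66 Å, coming from an N9-C7 distance of 1.39 Å at the reactant end of the path. The blind forecast of 1.95 Å for N9-C7 at the transition state is 0.29 Å longer than the calculated value.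

Lengths say where the atoms are; how much bonding has changed is a separate question and needs a definition: by bond order is meant the Wiberg bond order in the IAO basis, by charge the IAO charge, at B3LYP-D3(BJ)/def2-SVP. On that measure C7-C8 has made 69% of its change in bond order at the transition state, and N9-C7 has made 45% of its change in bond order. C7-C8 is thus further along than N9-C7, whereas the forecaster had expected the two to be about equally advanced. For the third bond, N9-C8 has made 48% of its change in bond order. Over the set, the three forming and breaking bonds have made 54% of their change in bond order on average. As to where on the path the saddle point lies, the blind forecast that the transition state would be central holds: the transition state is central.

Does charge pass between the partners on the way? In the computed populations partner A has taken up 0.05 e of charge at the transition state.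

What remains is the height, and an energy needs its convention: the level is ωB97M-V/def2-TZVP//B3LYP-D3(BJ)/def2-SVP in the gas phase and the energies are given in electronic energy, unless something else is named; a barrier is counted from the separated molecules. The climb comes out as a 65.7 kcal/mol barrier in electronic energy above the separated molecules at ωB97M-V/def2-TZVP//B3LYP-D3(BJ)/def2-SVP in the gas phase. Against that figure, the blind forecast of 52.0 kcal/mol for the barrier in electronic energy above the separated molecules at ωB97M-V/def2-TZVP//B3LYP-D3(BJ)/def2-SVP in the gas phase lies 13.7 kcal/mol under the calculated value.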